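To the forecaster, the first thing to read in the structures was the step as a whole. It is drawn as `C[C:5]1=[C:4](C(F)F)[O:7][C:1](=[O:2])[C:3]1=O>>C[C:5]([C:4](C(F)F)=[O:7])=[C:3]=O.[C-:1]#[O+:2]`. As drawn, from left to right, this step is a loss of carbon monoxide from a furan-2,3-dione to an alpha-oxoketene. The reactant is a five-membered ring. C1 carries O2 as a carbonyl group and is bonded to O7 and to C3. Both of these bonds break, and C1 leaves with O2 as carbon monoxide. The remaining ring atoms stay in one molecule, with the methyl group on C5 and the difluoromethyl group on C4. In that molecule O7-C4 rises to a double bond, C3-C5 rises to a double bond, and C5-C4 drops to a single bond, while in the carbon monoxide C1-O2 rises to a triple bond.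

The forecaster reasoned that both bonds to C1 would break in one motion. It judged C1-C3 to be the weakest sigma bond of the ring because it linked two carbonyl carbons. It thought O7-C1 should have partial double-bond character in the ring, but that bond would still have to stretch as C1 departed. The forecaster expected both distances to be stretched at the transition state, with the carbon-oxygen distance somewhat the longer of the two, because the oxygen lone pair would already be pushing electron density toward C4. The forecaster reasoned that a step of this type should be thermally accessible, and it inferred a barrier from that. It reasoned that the transition state should sit between the midpoint and the product, because both bonds would be stretched and the new carbon-carbon double bond would be forming. The forecaster concluded that the transition state would be central.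

The account of the calculation begins with the height of the step. Barriers are counted from the reactant at its lowest located minimum; unless something else is named they are given in free energy (harmonic, 1 atm), in the gas phase, at PBE0-D3(BJ)/def2-TZVP//B3LYP-D3(BJ)/def2-SVP. The calculation gives a 29.5 kcal/mol barrier in free energy (harmonic, 1 atm) above the reactant at its lowest located minimum at PBE0-D3(BJ)/def2-TZVP//B3LYP-D3(BJ)/def2-SVP in the gas phase. The blind forecast of 30.0 kcal/mol for the barrier in free energy (harmonic, 1 atm) above the reactant at its lowest located minimum at PBE0-D3(BJ)/def2-TZVP//B3LYP-D3(BJ)/def2-SVP in the gas phase lies 0.5 kcal/mol over the calculated value and counts as a hit. Between the two sides of the step stands a reaction energy in free energy (harmonic, 1 atm) between the separate, relaxed molecules of the two sides at PBE0-D3(BJ)/def2-TZVP//B3LYP-D3(BJ)/def2-SVP in the gas phase that comes to 6.3 kcal/mol.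

The geometry of the two bonds to C1 comes next. The carbon-oxygen bond goes from an O7-C1 distance of 1.39 Å at the reactant end of the path to an O7-C1 distance of 2.12 Å at the transition state. The forecast of 2.05 Å for O7-C1 is 0.07 Å shorter than the calculated value and counts as a hit. The carbon-carbon bond goes from a C1-C3 distance of 1.56 Å at the reactant end of the path to a C1-C3 distance of 2.06 Å at the transition state. The forecast of 1.90 Å for C1-C3 is 0.16 Å shorter than the calculated value.

Distances give one view of the saddle point, and the electronic structure gives another. Charges are IAO charges and bond orders are Wiberg bond orders in the IAO basis, at B3LYP-D3(BJ)/def2-SVP. The bond order of C1-C3 at the transition state, 0.37, is larger than that of O7-C1, 0.22. In the part of the ring that stays behind, the optimised structure has a bond order of 1.59 for O7-C4 at the transition state, a bond order of 1.40 for C3-C5 and a bond order of 1.22 for C5-C4. The departing carbonyl unit has a bond order of 2.41 for C1-O2.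

The charges on the three atoms around the breaking bonds can be read at both points of the path. O7 has a charge of -0.31 e on O7 at the reactant end of the path and then a charge of -0.41 e on O7 at the transition state. C1 has a charge of 0.47 e on C1 at the reactant end of the path and then a charge of 0.28 e on C1 at the transition state. C3 has a charge of 0.30 e on C3 at the reactant end of the path and then a charge of 0.42 e on C3 at the transition state.

How far has each breaking bond come at the saddle point? O7-C1 has covered 79% of the way to its product bond order, and C1-C3 has covered 58% of the way to its product bond order. The two breaking bonds have made 68% of their change in bond order on average. The computed structure carries a synchronicity of 0.85 at the transition state. The path has a single stage, and along the path C1-C3 lags behind O7-C1. The blind forecast that the transition state would be central does not hold: the transition state is late. With the geometries unchanged, a better level, ωB97M-V/def2-TZVP, gives this step a reaction energy of -3.0 kcal/mol in free energy. In free energy the step is therefore downhill, not uphill.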